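Look at the reaction on the board, written from left to right with its labels: `c1ccc([C:9]#[N+:8][CH2-:4])cc1.CC(=O)[C:6]#[CH:5]>>CC(=O)[C:6]1=[CH:5][CH2:4][N:8]=[C:9]1c1ccccc1`. Which bonds have to be made and broken? Two new bonds have to be made, C9-C6 and C4-C5, and C6-C5 drops to a double bond from the triple bond of the alkyne. Is anything cut outright? No: in the drawing, every atom keeps the neighbours it starts with and gains new ones or keeps its count.

The step drawn here, read from left to right, is a 1,3-dipolar cycloaddition of a nitrile ylide to an alkyne.

Now, who are the partners? Take the ylide `[CH2-:4][N+:8]#[C:9]c1ccccc1` and read it from its methylene end. C4 is a carbon with two hydrogens and a formal negative charge. It is bonded to N8, which carries a formal positive charge. N8 is joined by a triple bond to C9, and C9 carries a phenyl group. You have a chain of three atoms, C4, N8 and C9, and its two ends are the atoms that take up the new bonds.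

What about the alkyne `[CH:5]#[C:6]C(C)=O`? C5 is its terminal carbon and bears one hydrogen. C6 is the other alkyne carbon and bears an acetyl group, a carbonyl carbon with a methyl group on it. These are the two atoms that meet the ends of the chain.

Which end goes to which? The drawing tells you. The methylene carbon C4 bonds to the hydrogen-bearing C5, and the phenyl-bearing C9 bonds to the acetyl-bearing C6. The two substituted atoms therefore end up joined to each other, with the phenyl and acetyl groups on neighbouring atoms.

What do you get? The product is `CC(=O)[C:6]1=[CH:5][CH2:4][N:8]=[C:9]1c1ccccc1`, and besides the phenyl ring it holds a ring of five atoms, four carbons and one nitrogen. Walk round that ring and you can check each atom. C4 is a methylene carbon between N8 and C5. C5 bears its hydrogen and is double-bonded to C6. C6 bears the acetyl group and is bonded to C9. C9 bears the phenyl group and is double-bonded to N8. The formal charges of the ylide are gone from the drawing.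

So how far have the two new bonds come at the saddle point of this step?

A bond's progress is the share made of its change in Wiberg bond order from end to end of the path; the energies, electronic, in the gas phase, at B3LYP-D3(BJ)/def2-SVP, count from the complex of the two partners. The step has a barrier of 3.7 kcal/mol and a reaction energy of -85.4 kcal/mol. The saddle point in numbers: C9-C6 2.65 Å (bond order 0.11) and C4-C5 2.36 Å (bond order 0.24). The 46 steps of its class, computed alike, have a median of 16% for how far the two forming bonds have come at the saddle point, and eight of ten lie between 14% and 20%; here it is 16% on the mean: this step lies inside that span. Cut in two at their median reaction energy, -91.5 kcal/mol, these steps part so: the more downhill half has its saddle points at a median of 16%, the other half at 17%: in this class the two halves do not part clearly; this step is of the less downhill half. Three classes computed alike, in the order of their median reaction energies, each with that median and with the median of how far the bonds have come at its saddle points: this step's class, 46 steps: -91.5 kcal/mol, 16%; a transfer of two hydrogens from formic acid to an imine, drawn as one step, 37 steps: -17.3 kcal/mol, 50%; a 1,5-electrocyclisation of a vinyldiazo compound to a 3H-pyrazole, 58 steps: -2.4 kcal/mol, 41%. At the more reliable ωB97M-V/def2-TZVP the median reaction energy for the 1,5-electrocyclisation of a vinyldiazo compound to a 3H-pyrazole would be about -9 kcal/mol in place of -2.4 kcal/mol.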